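The forecaster thought first of which end of one molecule would meet which end of the other. Let us put the drawing on the board: `c1ccc([N-:1][N+:8]#[CH:6])cc1.CS(=O)(=O)[C:3](C)=[CH2:2]>>CS(=O)(=O)[C@@:3]1(C)[N:1](c2ccccc2)[N:8]=[CH:6][CH2:2]1`. As drawn, from left to right, this step is a 1,3-dipolar cycloaddition of a nitrile imine to an alkene. Partner A is `[CH:6]#[N+:8][N-:1]c1ccccc1`, which bears N1, C6 and N8, and partner B is `[CH2:2]=[C:3](C)S(C)(=O)=O`, which bears C2 and C3.

We read the drawing slowly. N1 carries the phenyl group, and C6 is the carbon end of the nitrile imine. C3 carries a methyl group and the methylsulfonyl group, while C2 is a methylene end. Two bonds form, C6-C2 and N1-C3, while C2-C3 drops to a single bond and C6-N8 drops from a triple to a double bond. The product is a ring of five atoms: C3, N1, N8, C6 and C2.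

The forecaster reasoned that C6 would be the nucleophilic end of the nitrile imine. It reasoned that C6 should attack C2, and that N1 would then bond to C3. The forecaster argued that C3 should bond with more difficulty, because it would have to pyramidalize and become a quaternary centre. The forecaster concluded that C6-C2 would be the tighter contact at the transition state and that N1-C3 would stay long. The sulfonyl group and the nucleophilic nitrile imine should ease the barrier, and the demand at C3 should add to it. A single figure for the barrier should come out of that balance. The forecaster reasoned that the step should be quite exothermic, and it reasoned that the transition state should therefore lie early.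

Now we leave the drawing and open the calculation: energies are given in electronic energy with zero-point energy at ωB97M-V/def2-TZVP//B3LYP-D3(BJ)/def2-SVP in the gas phase and a barrier is counted from the separated molecules, unless something else is named. How high is the climb? The calculation finds a 4.3 kcal/mol barrier in electronic energy with zero-point energy above the separated molecules at ωB97M-V/def2-TZVP//B3LYP-D3(BJ)/def2-SVP in the gas phase. The blind forecast of 11.0 kcal/mol for the barrier in electronic energy with zero-point energy above the separated molecules at ωB97M-V/def2-TZVP//B3LYP-D3(BJ)/def2-SVP in the gas phase proved 6.7 kcal/mol too high. Beyond the saddle point comes a reaction energy of -63.5 kcal/mol in electronic energy with zero-point energy between the separate, relaxed molecules of the two sides at ωB97M-V/def2-TZVP//B3LYP-D3(BJ)/def2-SVP in the gas phase.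

Let us go to the geometry, one new bond at a time. The carbon end of the ring comes up on the board, and the optimised structure has C6-C2 measuring 2.19 Å at the transition state. The forecast of 2.20 Å for C6-C2 proved 0.01 Å too long, which counts as a hit. On the nitrogen side we write down N1-C3 measuring 2.64 Å. The forecast of 2.85 Å for N1-C3 proved 0.21 Å too long. In the finished ring we have C6-C2 measuring 1.51 Å at the product end of the path and N1-C3 measuring 1.46 Å.

We go on to the frontier orbitals of the two partners. Partner A shows the HOMO of partner A at -5.9 eV at B3LYP-D3(BJ)/def2-SVP and the LUMO of partner A at -1.5 eV at B3LYP-D3(BJ)/def2-SVP. Partner B shows the HOMO of partner B at -7.7 eV at B3LYP-D3(BJ)/def2-SVP and the LUMO of partner B at -1.0 eV at B3LYP-D3(BJ)/def2-SVP. Which pairing of these stands closer? The gap from the HOMO of partner A to the LUMO of partner B at B3LYP-D3(BJ)/def2-SVP, 4.9 eV, is smaller than the gap from the HOMO of partner B to the LUMO of partner A at B3LYP-D3(BJ)/def2-SVP, 6.2 eV. Before we follow any charge, a word on our terms: bond orders are Wiberg bond orders in the IAO basis and charges are IAO charges, at B3LYP-D3(BJ)/def2-SVP. Partner A has given up 0.10 e of charge at the transition state, and partner B has taken up 0.10 e of charge at the transition state.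

What does it cost to bring the partners into their shapes at the saddle point? The electronic distortion energy of partner B at B3LYP-D3(BJ)/def2-SVP in the gas phase, 5.1 kcal/mol, is smaller than that of partner A, 8.1 kcal/mol. Against that cost we set an electronic interaction energy of -16.7 kcal/mol between the two distorted partners at the transition state at B3LYP-D3(BJ)/def2-SVP in the gas phase.

How far have the bonds come? The bond order of C6-C2 at the transition state, 0.31, is larger than that of N1-C3, 0.15. The bonds already present in the drawing stand at C6-N8 with a bond order of 2.09 at the transition state, C2-C3 with a bond order of 1.63 and N8-N1 with a bond order of 1.47. Along the path the bonds change in one stage. The calculation assigns this saddle point a synchronicity of 0.65 at the transition state. C6-C2 has covered 29% of the way to its product bond order at the transition state, and N1-C3 has covered 14% of the way to its product bond order. On average the two forming bonds stand at 22% of their change in bond order. The blind forecast that the transition state would be early holds: this is an early transition state.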